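Two new bonds have to be made in `COC(=O)[CH:8]=[N+:5]=[N-:1].COC[C:9](C)=[S:2]>>COC[C@@:9]1(C)[N:1]=[N:5][C@@H:8](C(=O)OC)[S:2]1`: C8-S2 and N1-C9. As drawn, from left to right, this step is a 1,3-dipolar cycloaddition of a diazo compound to a thiocarbonyl group.

The diazo partner, `COC(=O)[CH:8]=[N+:5]=[N-:1]`, is methyl diazoacetate. Its C8 carries one hydrogen and the methyl ester group, and from C8 a chain of three atoms runs through N5 to N1, with a formal plus charge on the central N5 and a formal minus charge on the terminal N1. The other partner, `COC[C:9](C)=[S:2]`, is a thioketone: C9 is double-bonded to S2 and carries a methyl group and a methoxymethyl group. These two groups on C9 and the ester group on C8 stay as drawn throughout.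

Each new bond joins an atom of one molecule to an atom of the other. At one end of the diazo chain, C8-S2 forms; at the other end, N1-C9 forms. C8-N5 drops to a single bond, and S2-C9 drops to a single bond. Nothing is drawn as cut outright, so both molecules stay whole and end up as one. N5-N1 is drawn as a double bond on both sides of the arrow, and the formal charges on N5 and N1 are absent from the product.

The product, `COC[C@@:9]1(C)[N:1]=[N:5][C@@H:8](C(=O)OC)[S:2]1`, holds a new five-membered ring of C9, N1, N5, C8 and S2. C8 now bears its hydrogen, the ester group, S2 and N5. C9 now bears its methyl and methoxymethyl groups, S2 and N1. Both carbons are drawn as stereocentres.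

The geometries come from B3LYP-D3(BJ)/def2-SVP; the barriers, electronic energies in the gas phase, count from the separated molecules. This step's barrier is 10.9 kcal/mol at M06-2X/def2-TZVP and 9.6 kcal/mol at ωB97M-V/def2-TZVP: it moves by -1.3 kcal/mol. That move has a median of -1.2 kcal/mol in its class (34 steps computed alike) and runs from -1.7 kcal/mol to -0.5 kcal/mol in eight of ten: this step lies inside that span. What to allow for on a next step of this class computed alike: 0.7 kcal/mol around the barrier at M06-2X/def2-TZVP with the class's median added, as in eight of ten or more of these steps. On this step itself 10.9 kcal/mol with the median added gives 9.7 kcal/mol, 0.1 kcal/mol from the 9.6 kcal/mol at ωB97M-V/def2-TZVP: within that allowance; with nothing added the two barriers lie 1.3 kcal/mol apart; this step is one of the 34 steps counted.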